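`C/[N:7]=[N:4]/[CH:5]=[CH:8]\O`

One bond has to be made here: C8-N7 forms. Nothing breaks outright. I start from `C/[N:7]=[N:4]/[CH:5]=[CH:8]\O` and I want to reach `C[N:7]1[N:4]=[CH:5][CH:8]1O`.

I read the chain as drawn. N7 carries the methyl group and is double-bonded to N4. N4 is single-bonded to C5. C5 is double-bonded to C8. C8 carries the hydroxyl group. That makes four atoms in a row, N7, N4, C5, C8, with a double bond at each end of the row.

Now the product. N7 and C8 are joined, so a ring of four atoms closes. Inside that ring the double bonds have moved. N4-N7 drops to a single bond. C5-N4 rises to a double bond. C8-C5 drops to a single bond. So I count four bonds that change, and all four lie in the new ring. The methyl group stays on N7 and the hydroxyl group stays on C8.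

What is open? How high is the top of the path? Where on the path does that top lie? How long is the gap between the two chain ends at the start of the bond changes, and how long at their end? Does the path run in one piece?

I need conventions before any number. The charges are IAO charges and the bond orders are of Wiberg's kind, in the IAO basis. As for the energies, what follows is electronic energy at B3LYP-D3(BJ)/def2-SVP in the gas phase wherever nothing else is named, with each barrier counted from the minimum at the reactant end of the path.

I go to the reactant end and look at the two ends of the chain, N7 and C8. The calculation gives the following there: at 4% of the stretch of the path in which the bonds change the electronic energy at B3LYP-D3(BJ)/def2-SVP in the gas phase is 41.4 kcal/mol above the minimum at the reactant end of the path, with C8-N7 at 2.40 Å (bond order 0.16).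

I note that point and move on. Next I want the top itself. What I look at is again the distance between the chain ends, and how much bond there is between them. In the calculation, at 43% of that stretch the energy is 54.4 kcal/mol, with C8-N7 at 2.13 Å (bond order 0.48).

So where does that leave the saddle point on the path? Judged by how far the bond changes have come, the transition state is central. And the forming bond itself has a marker of its own: C8-N7 is half changed at 46% of the stretch of the path in which the bonds change.

Is there a rest along the way, a second hump? According to the calculation, the path has a single stage.

Now the height, stated as a barrier. The calculation gives a barrier of 54.4 kcal/mol in electronic energy above the minimum at the reactant end of the path at B3LYP-D3(BJ)/def2-SVP in the gas phase. On the same geometries, the second method gives a barrier of 51.8 kcal/mol in electronic energy above the minimum at the reactant end of the path at ωB97M-V/def2-TZVP//B3LYP-D3(BJ)/def2-SVP in the gas phase.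

The last thing to look at is the product end. The ring is drawn closed in the product. I look at N7 and C8 once again, and at the energy where the bond changes run out. The calculation finds that at 98% of the stretch of the path in which the bonds change the electronic energy at B3LYP-D3(BJ)/def2-SVP in the gas phase is 31.4 kcal/mol above the minimum at the reactant end of the path, with C8-N7 at 1.62 Å (bond order 0.87).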